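`[CH:9]#[CH:4].c1ccc2c(c1)O[B:7]([Br:6])O2`

Bonds to sort out: C9-B7, C4-Br6 and B7-Br6, all read off this drawing: `[CH:9]#[CH:4].c1ccc2c(c1)O[B:7]([Br:6])O2>>c1ccc2c(c1)O[B:7](/[CH:9]=[CH:4]\[Br:6])O2`. The step drawn here, read from left to right, is a haloboration of an alkyne, boron and the halogen adding to one side over four centres.

Left side, two molecules. The alkyne `[CH:9]#[CH:4]` is just two carbons, C9 and C4, joined by a triple bond, with one hydrogen on each. In the drawing only their labels tell these two carbons apart. The partner `[Br:6][B:7]1Oc2ccccc2O1` is a benzene ring fused to a five-membered ring made of boron, two oxygens and two aromatic carbons. B7 is the boron of that ring, and Br6 is the one atom it carries outside the ring. Every atom on both sides is drawn with zero formal charge.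

Right side, one molecule: `[Br:6]/[CH:4]=[CH:9]\[B:7]1Oc2ccccc2O1`. The two left-hand molecules are now a single chain attached to the boron ring. C9-B7 forms, putting the boron on C9. C4-Br6 forms, putting the bromine on the other carbon of the alkyne. B7-Br6 breaks, so boron and bromine, bonded to each other on the left, now stand on neighbouring carbons. C9 and C4 are drawn with a double bond between them on this side. The direction marks in the drawing place B7 and Br6 on the same side of that double bond, cis to each other.

The level is B3LYP-D3(BJ)/def2-SVP in the gas phase, for geometries and harmonic frequencies too; in this class two molecules become one; the two reaction energies told here are taken between the separate, relaxed molecules of the two sides, as the product side's energy less the reactant side's; free energies are for ideal gases at 298.15 K, each species at 1 atm. For this step the calculation gives a reaction energy of -29.1 kcal/mol in electronic energy and of -16.7 kcal/mol in free energy: its correction is +12.4 kcal/mol. The entropy term alone comes to +9.8 kcal/mol: the product is one molecule where two moved and turned freely, and that motion is now vibration; the rest of the correction, +2.6 kcal/mol, is zero-point energy and thermal enthalpy. Over 22,021 computed steps of every class in which two molecules become one (up to 28 non-hydrogen atoms), the median of the corrections is +18.1 kcal/mol and four in five fall between +16.1 kcal/mol and +19.7 kcal/mol; a step of an unknown class can go by this: add 18.1 kcal/mol to its electronic reaction energy, give or take 2.0 kcal/mol. The margin is too narrow for some kinds of joining, though, whose correction is only about 15 kcal/mol. Counting this class alone, 62 steps give a median correction of +13.7 kcal/mol, four in five between +12.6 kcal/mol and +14.6 kcal/mol; this step lies under that range. The class's rule gives a further step's reaction energy in free energy as its electronic reaction energy plus 13.7 kcal/mol, give or take 1.1 kcal/mol, as far as that range reaches from the median; a margin here is on the correction alone, not on the reaction energy's own accuracy. The coarser rule, worked on this step, gives -11.0 kcal/mol where the calculation has -16.7 kcal/mol: 5.7 kcal/mol apart, outside the coarser rule's margin of 2.0 kcal/mol. By the class's rule the estimate is -29.1 kcal/mol plus 13.7 kcal/mol, or -15.4 kcal/mol: a gap of 1.3 kcal/mol to the computed -16.7 kcal/mol, outside that rule's margin of 1.1 kcal/mol; of the two the class's rule lands nearer.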